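`O=[C:5]([N:9]=[N+:1]=[N-:3])[c:8]1ccccc1Oc1ccccc1`

The carbonyl carbon C5 of the acyl azide `[N-:3]=[N+:1]=[N:9][C:5](=O)[c:8]1ccccc1Oc1ccccc1` carries three groups: a doubly bonded oxygen, the ring carbon C8 and the azide chain, which starts at N9 and runs through N1 to N3. As drawn, N1 bears a formal positive charge and N3 a formal negative charge. The ring carbon next to C8 carries a phenoxy group, whose ether oxygen links the ring that holds C8 to a second benzene ring. None of C5, N9, N1 or N3 carries a hydrogen. The step as drawn, with its labels, is `O=[C:5]([N:9]=[N+:1]=[N-:3])[c:8]1ccccc1Oc1ccccc1>>[N:3]#[N:1].O=[C:5]=[N:9][c:8]1ccccc1Oc1ccccc1`. The step drawn here, read from left to right, is a Curtius rearrangement.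

One molecule gives two. The C8-C5 bond breaks, the N9-N1 bond breaks, and C8-N9 forms as the new bond. C5-N9 rises to a double bond, and N1-N3 rises to a triple bond. N1 and N3 leave as dinitrogen, `[N:3]#[N:1]`, and neither product carries a formal charge as drawn. The other product is the isocyanate `O=[C:5]=[N:9][c:8]1ccccc1Oc1ccccc1`, in which C5 bears its oxygen and N9, each by a double bond, and N9 bears the ring carbon C8 in place of N1. The ether oxygen and the second benzene ring have no bond among those that change, and the phenoxy group stays on the ring carbon next to C8.

Both barriers are electronic energies in the gas phase, counted from the reactant at its lowest located minimum, on geometries from B3LYP-D3(BJ)/def2-SVP. 32.5 kcal/mol at M06-2X/def2-TZVP, 28.5 kcal/mol at ωB97M-V/def2-TZVP: this step's barrier moves by -4.0 kcal/mol between the two. The 203 steps of its class computed alike show -3.8 kcal/mol in the median for that change, eight of ten between -4.3 kcal/mol and -3.4 kcal/mol: this step lies inside that span. What to allow for on a next step of this class computed alike: 0.5 kcal/mol around the barrier at M06-2X/def2-TZVP with the class's median added, as in eight of ten or more of these steps. On this step itself 32.5 kcal/mol with the median added gives 28.7 kcal/mol, 0.2 kcal/mol from the 28.5 kcal/mol at ωB97M-V/def2-TZVP: within that allowance.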